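What could the forecaster see, and what was hidden from it? It saw the two drawn molecules, the list of bonds that change, and the method; it saw no energy, no length and no bond order. The whole step is `Br[c:6]1[cH:4][cH:3]o[cH:7]1.C[C:5]([N+](=O)[O-])=[CH2:8]>>C[C@@:5]1([N+](=O)[O-])[C@@H:3]2O[C@@H:7]([C:6](Br)=[CH:4]2)[CH2:8]1`. To fix the names, partner A is `Br[c:6]1[cH:4][cH:3]o[cH:7]1`, which bears C3, C4, C6 and C7, and partner B is `[CH2:8]=[C:5](C)[N+](=O)[O-]`, which bears C5 and C8. In partner A the carbons C3 and C7 flank the ring oxygen, and the bromine sits on C6. In partner B the carbon C5 bears both the nitro group and a methyl group, while C8 is a plain methylene end. Two new bonds, C3-C5 and C7-C8, close a ring of six reacting atoms, in the exo arrangement.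

From these structures the forecaster reasoned that the nitro group polarises the double bond of partner B. It reasoned that C8 would be the site that C7 attacks. The forecaster judged C5 to be the poorer place for bond making, since it carries two groups. The bond C7-C8 was therefore expected to be the more developed of the two at the saddle point, and C3-C5 was expected to remain quite long. The forecaster thought that the furan ring must give up some of its stabilisation, and it thought that the nitro group would partly make up for this cost. The forecaster pictured the ring as only slightly bent at the saddle point, and it concluded that the transition state would be early. Its barrier guess was reasoned from that same balance of cost and help.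

What has to be known to begin with? The geometry of the saddle point. Is it a proper saddle point at all? The optimised structure has a single imaginary frequency of 482i cm-1. How far apart are C3 and C5 there? The calculation finds a C3-C5 distance of 2.43 Å at the transition state. On this distance, the forecast of 2.75 Å for C3-C5 was 0.32 Å too long. And the other pair of atoms? The same structure shows a C7-C8 distance of 1.92 Å. The forecast of 2.12 Å for C7-C8 was 0.20 Å too long.

Lengths alone do not say how much bonding there is, so a measure is needed: bond orders are Wiberg bond orders in the IAO basis and charges are IAO charges, at B3LYP-D3(BJ)/def2-SVP. By that measure C3-C5 has made 28% of its change in bond order at the transition state, and C7-C8 has made 57% of its change in bond order. What does this mean for both bonds at once? Here on average the two forming bonds stand at 42% of their change in bond order. As to where the saddle point lies along the path, the blind forecast that the transition state would be early does not hold: this is a central transition state.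

How does charge move between the two molecules? In the computed structure partner A has given up 0.20 e of charge at the transition state.

What remains is the height of the climb, and a convention must come before any energy: the level is B3LYP-D3(BJ)/def2-TZVP//B3LYP-D3(BJ)/def2-SVP in the gas phase and the energies are given in electronic energy, unless something else is named; a barrier is counted from the separated molecules. What does bending the two molecules cost, and what does their contact return? With the geometry's own method, the 18.9 kcal/mol of electronic energy to distort partner A, the 14.3 kcal/mol of electronic energy to distort partner B and the electronic interaction energy of -20.4 kcal/mol between them add up to the barrier of 12.8 kcal/mol in electronic energy above the separated molecules at B3LYP-D3(BJ)/def2-SVP in the gas phase. Where does the path end? The product side comes with a reaction energy in electronic energy between the separate, relaxed molecules of the two sides at B3LYP-D3(BJ)/def2-TZVP//B3LYP-D3(BJ)/def2-SVP in the gas phase that comes to -8.5 kcal/mol. And the height itself? The computed answer is a barrier of 16.5 kcal/mol in electronic energy above the separated molecules at B3LYP-D3(BJ)/def2-TZVP//B3LYP-D3(BJ)/def2-SVP in the gas phase. Against that number, the blind forecast of 20.0 kcal/mol for the barrier in electronic energy above the separated molecules at B3LYP-D3(BJ)/def2-TZVP//B3LYP-D3(BJ)/def2-SVP in the gas phase was 3.5 kcal/mol too high. On the same geometries the more reliable ωB97M-V/def2-TZVP gives this step a barrier of 17.8 kcal/mol and a reaction energy of -17.7 kcal/mol.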